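Student: When somebody quotes "the barrier" of this cycloaddition, which number do they mean?

Tutor: Let us begin with the two molecules as drawn. The diene `Cl[C:2]1=[CH:5][CH:8]=[CH:3]C1` is a five-membered ring. C2 carries the chlorine atom, C3 carries only hydrogen, and both are joined to the ring's methylene group. The alkene `CO/[CH:6]=[CH:9]/C=O` has the methoxy group on C6 and the aldehyde group on C9. In the product `CO[C@H:6]1[C@:2]2(Cl)C[C@@H:3]([CH:8]=[CH:5]2)[C@@H:9]1C=O` two new bonds are present: C2-C6 forms and C3-C9 forms. C2-C5, C8-C3 and C6-C9 each drop to a single bond, while C5-C8 rises to a double bond. The reacting atoms form a ring of six atoms at the transition state, and the approach is exo, with the diene s-cis.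

That leaves the questions. How high is this one saddle point above the starting molecules? How does the value depend on the kind of energy that is quoted? What do other levels of theory give on the same geometries?

A convention comes before any value: unless something else is named, an energy here is an electronic energy at ωB97M-V/def2-TZVP on geometries from B3LYP-D3(BJ)/def2-SVP in the gas phase, and a barrier is counted from the separated molecules. Under that convention the calculation gives a 21.6 kcal/mol barrier in electronic energy above the separated molecules at ωB97M-V/def2-TZVP//B3LYP-D3(BJ)/def2-SVP in the gas phase.

Now go from one kind of energy to the next. Zero-point energy is the vibrational energy that a molecule keeps even in its lowest vibrational state. With it included, the same saddle point has a 23.1 kcal/mol barrier in electronic energy with zero-point energy above the separated molecules at ωB97M-V/def2-TZVP//B3LYP-D3(BJ)/def2-SVP in the gas phase. The next kind is a 22.4 kcal/mol barrier in enthalpy above the separated molecules at ωB97M-V/def2-TZVP//B3LYP-D3(BJ)/def2-SVP in the gas phase. As for the size of that correction, going from electronic energy to enthalpy at B3LYP-D3(BJ)/def2-SVP in the gas phase moves the barrier, counted from the separated molecules, by 0.7 kcal/mol, which counts as about the same. Then comes the free energy, where going from electronic energy to free energy (harmonic, 1 atm) at B3LYP-D3(BJ)/def2-SVP in the gas phase raises the barrier, counted from the separated molecules, by 15.2 kcal/mol. The result is a 36.8 kcal/mol barrier in free energy (harmonic, 1 atm) above the separated molecules at ωB97M-V/def2-TZVP//B3LYP-D3(BJ)/def2-SVP in the gas phase. Treating the low modes differently yields a 37.1 kcal/mol barrier in free energy (low modes after Grimme, 1 atm) above the separated molecules at ωB97M-V/def2-TZVP//B3LYP-D3(BJ)/def2-SVP in the gas phase. Changing the standard state of the harmonic value leads to a 34.9 kcal/mol barrier in free energy (harmonic, 1 M) above the separated molecules at ωB97M-V/def2-TZVP//B3LYP-D3(BJ)/def2-SVP in the gas phase. With both changes made, one quotes a 35.2 kcal/mol barrier in free energy (low modes after Grimme, 1 M) above the separated molecules at ωB97M-V/def2-TZVP//B3LYP-D3(BJ)/def2-SVP in the gas phase.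

Last, the level of theory, set side by side: with the saddle point and the minima on both sides kept as optimised at B3LYP-D3(BJ)/def2-SVP, the barrier in electronic energy above the separated molecules in the gas phase comes to 15.9 kcal/mol at B3LYP-D3(BJ)/def2-SVP, 15.2 kcal/mol at B3LYP-D3(BJ)/6-31G(d), 18.9 kcal/mol at M06-2X/6-311+G(d,p), 17.6 kcal/mol at PBE0-D3(BJ)/def2-TZVP and 21.6 kcal/mol at ωB97M-V/def2-TZVP. Each can also be set against the level of the geometry. For the other small basis, in electronic energy in the gas phase, the change from B3LYP-D3(BJ)/def2-SVP to B3LYP-D3(BJ)/6-31G(d)//B3LYP-D3(BJ)/def2-SVP moves the barrier, counted from the separated molecules, by 0.7 kcal/mol, which counts as about the same. For the next functional, in electronic energy in the gas phase, the change from B3LYP-D3(BJ)/def2-SVP to PBE0-D3(BJ)/def2-TZVP//B3LYP-D3(BJ)/def2-SVP raises the barrier, counted from the separated molecules, by 1.7 kcal/mol. Finally, in electronic energy in the gas phase, the change from B3LYP-D3(BJ)/def2-SVP to M06-2X/6-311+G(d,p)//B3LYP-D3(BJ)/def2-SVP raises the barrier, counted from the separated molecules, by 3.0 kcal/mol.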